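Which bonds have to be made and broken in `Br[C:8]#[N+:3][O-:6].C[C@H](Br)[CH:9]=[O:2]>>C[C@H](Br)[C@@H:9]1[O:6][N:3]=[C:8](Br)[O:2]1`? The step drawn here, read from left to right, is a 1,3-dipolar cycloaddition of a nitrile oxide to a carbonyl group. Two bonds have to be made, C8-O2 and O6-C9, and none has to be broken outright. O2-C9, the double bond of the aldehyde `C[C@H](Br)[CH:9]=[O:2]`, drops to a single bond. C8-N3 is a triple bond in the nitrile oxide `[O-:6][N+:3]#[C:8]Br` and a double bond in the product `C[C@H](Br)[C@@H:9]1[O:6][N:3]=[C:8](Br)[O:2]1`. In the nitrile oxide, C8 carries bromine, N3 carries the positive formal charge, and O6 carries the negative one. In the aldehyde, C9 bears one hydrogen and is joined to a stereogenic carbon that carries a methyl group and bromine. The product is a five-membered ring of C9, O6, N3, C8 and O2, and C9 is a new stereocentre. No structure was relaxed in a solvent model: each such model acts on the gas-phase geometries as they are; every barrier is taken from the separated molecules; all barriers rest on electronic energies from B3LYP-D3(BJ)/def2-SVP. This step's barrier stands at 8.8 kcal/mol in the gas phase and at 10.1 kcal/mol in a conductor-like polarizable continuum model of toluene, and the shift is +1.3 kcal/mol. Taking the 72 counted steps of the class together, the barrier shifts by a median of +1.5 kcal/mol, in eight of ten steps by +1.2 kcal/mol to +1.9 kcal/mol; this step, itself counted, lies within that span. For a further step that belongs to this class, the barrier in the conductor-like model of toluene is estimated as the one in the gas phase plus 1.5 kcal/mol, the margin being 0.4 kcal/mol, the span's greatest distance from the median; the margin is on the shift alone, not on how true the continuum model is. Taking this step as the case, 8.8 kcal/mol plus 1.5 kcal/mol is 10.3 kcal/mol; the calculation in the conductor-like model of toluene gives 10.1 kcal/mol, a distance of 0.2 kcal/mol, inside the margin; with nothing added the gap would be 1.3 kcal/mol.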